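The ring of atoms in which the bonds change at the saddle point has six members, and the reaction as drawn holds them: `[H]/N=[C:7](\C/[C:4](C(=O)O)=[N:6]/[H])[CH2:1][OH:9]>>[O:9]=[CH2:1].[H]/N=[C:7]1\C[C:4]1(C(=O)O)[NH2:6]`. Sorted by what happens to the bonds, this step stands with steps that start from one molecule, from a public data set, recomputed at one level, in which likewise a carbon-carbon bond forms, a hydrogen-nitrogen bond forms, a carbon-carbon bond breaks, a hydrogen-oxygen bond breaks, a carbon-oxygen single bond becomes a double bond and a carbon-nitrogen double bond becomes a single bond. Membership goes by the changing bonds and by which of them share an atom, not by what else the molecule bears; the largest member has 10 non-hydrogen atoms.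

The reactant `[H]/[N:6]=[C:4](/C/[C:7]([CH2:1][OH:9])=N\[H])C(=O)O` is one open chain of five carbon atoms. At one end stands the carboxylic acid group, bonded to C4. C4 also carries a double bond to N6, and N6 bears one hydrogen of its own. A methylene group joins C4 to C7. C7 carries an imine nitrogen with its own hydrogen, and its third neighbour is C1. C7 bears no hydrogen, and neither does C4. C1 is the carbon of a hydroxymethyl group: it carries the oxygen O9, and O9 bears H9. The six atoms of the ring at the saddle point are H9, O9, C1, C7, C4 and N6, and the methylene carbon between C4 and C7 is not among them.

In the same step, C4-C7 forms between the two carbons that flank the methylene group, and C1-C7 breaks, which cuts the hydroxymethyl carbon off the chain. O9-H9 breaks and N6-H9 forms. C1-O9 rises to a double bond, and C4-N6 drops to a single bond.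

Two molecules result. C1 and O9 end up in formaldehyde, `[CH2:1]=[O:9]`. The other product, `[H]/N=[C:7]1\C[C:4]1([NH2:6])C(=O)O`, holds a new three-membered ring of C4, C7 and the methylene carbon. In that ring C4 bears the carboxylic acid group and an amino group whose nitrogen is N6, with the former H9 on it, while C7 bears the imine nitrogen.

One level throughout, B3LYP-D3(BJ)/def2-SVP, geometries and harmonic frequencies included; 298.15 K, an ideal gas at 1 atm; in this class one molecule passes through the saddle point; each barrier is taken from the minimum at the reactant end of the path. The Gibbs free energy of activation is the electronic barrier plus the changes in zero-point energy and thermal enthalpy, plus the entropy term, which is minus the temperature times the change in entropy. The electronic barrier of this step, 68.3 kcal/mol, becomes 64.7 kcal/mol in free energy: the correction amounts to -3.6 kcal/mol. Four in five of 30 counted steps of the class show a correction from -4.2 kcal/mol to -1.8 kcal/mol, median -2.8 kcal/mol; this step's correction lies inside that range. For a further step of the class: its electronic barrier less 2.8 kcal/mol, margin 1.4 kcal/mol: enough in at least four of five counted steps. Here: 65.5 kcal/mol with the median correction, 64.7 kcal/mol by the calculation: 0.8 kcal/mol apart, inside the margin. This step's electronic barrier is better taken from ωB97M-V/def2-TZVP, which on the same geometries gives 76.7 kcal/mol.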